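Note to self, for rereading later. Start with the ring of atoms in which the bonds change, five of them at the saddle point of this step: `COC(=O)[C:6](C#N)=[N+:4]=[N-:1].O=C[CH:7]=[CH2:5]>>COC(=O)[C@@:6]1(C#N)[N:4]=[N:1][C@H:7](C=O)[CH2:5]1`. Walk around that ring by label: C6, N4, N1, C7, C5, and back to C6.

Take the partners one at a time. In `COC(=O)[C:6](C#N)=[N+:4]=[N-:1]`, C6 carries the methyl ester group and the cyano group and is drawn with a double bond to N4. N4 bears the formal plus charge. It is drawn with a double bond to the end nitrogen N1, which bears the formal minus charge. That gives a chain of three atoms, with C6 at one end and N1 at the other. The second partner, `[CH2:5]=[CH:7]C=O`, has the carbon-carbon double bond C5-C7. C5 is its methylene end, and C7 carries the formyl group.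

Now connect the ends of the chain to the two alkene carbons, using the labels. C6-C5 forms. N1-C7 forms. That makes two new bonds, and no bond breaks. Going by the drawing, C6-N4 drops to a single bond and C5-C7 drops to a single bond. N4-N1 is drawn double on both sides of the arrow, and the formal charges on N4 and N1 are gone from the product.

Check the result against `COC(=O)[C@:6]1(C#N)[CH2:5][C@@H:7](C=O)[N:1]=[N:4]1`. It is a five-membered ring holding two nitrogens and three carbons. C6 now has four bonds to non-hydrogen atoms: the ester carbon, the cyano carbon, N4 and C5. C7 has the formyl group, a hydrogen, N1 and C5. The methylene C5 links C6 to C7. Both C6 and C7 are drawn as stereocentres.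

No structure was relaxed in a solvent: each number there rests on single points at the gas-phase geometries and is set against the gas phase; energies are electronic, at B3LYP-D3(BJ)/def2-SVP, the barrier counted from the complex of the two partners; 0.5 kcal/mol or less counts as about the same. This step has a barrier of 21.4 kcal/mol in the gas phase. In acetonitrile the conductor-like model lowers the barrier by 0.9 kcal/mol and SMD lowers it by 1.4 kcal/mol. In toluene the conductor-like model lowers the barrier by 0.5 kcal/mol and SMD lowers it by 0.9 kcal/mol: the first counts as about the same as in the gas phase. Between the two solvents in the conductor-like model the barrier differs by 0.4 kcal/mol, which counts as about the same. By charge is meant the IAO charge. The labelled atoms are the ester-bearing and cyano-bearing carbon C6, the nitrogens N4 and N1, the methylene carbon C5 and the formyl-bearing carbon C7; the drawn changes at them are that C6-C5 and N1-C7 form, while C6-N4 and C5-C7 drop to single bonds. The labelled atoms bear 0.24 e less charge, whatever its sign, at the transition state than at the reactant end of the path. Take 100 steps computed alike whose labelled atoms bear over 0.10 e less charge, signs aside, at the transition state: acetonitrile in the conductor-like model lowers the barrier in 31 of them, leaves it about the same in 36 and raises it in 33; this step is among the 31 with the lower barrier; in SMD acetonitrile lowers this step's barrier.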